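What could the forecaster see? The structures and the bonds that change. It saw no number of the calculation, no energy and no length.

Here is the step as drawn: `Cc1cc(C2CC2)c[n:3]c1.C[C:7](=[O:5])[O:6][OH:9]>>Cc1cc(C2CC2)c[n+:3]([O-:9])c1.C[C:7]([OH:5])=[O:6]`. As drawn, from left to right, this step is an oxidation of a pyridine at nitrogen to its N-oxide by a peracid. Partner A is `Cc1c[n:3]cc(C2CC2)c1`, which bears N3, and partner B is `C[C:7](=[O:5])[O:6][OH:9]`, which bears H9, O5, O6, C7 and O9.

I read partner A first. N3 sits in a six-membered ring, with a methyl group on one ring carbon and a cyclopropyl group on another. Neither group stands next to N3. Now partner B. H9 sits on O9, O9 is joined to O6, and O6 is joined to C7. C7 also carries O5 as a carbonyl oxygen. The drawing tells me what has to change. N3-O9 forms and O9-O6 breaks. H9 leaves O9 and lands on O5, so O9-H9 breaks and H9-O5 forms. On the acid side, C7-O5 drops to a single bond and O6-C7 rises to a double bond.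

Now I take up the forecaster's reasoning. The forecaster reasoned that the two ring groups would release electrons weakly. It expected them to make N3 slightly more nucleophilic. The forecaster judged the oxygen-oxygen bond to be of ordinary strength. The forecaster concluded that the two alkyl groups would lower the barrier somewhat. At the saddle point, N3-O9 should still be long. The oxygen-oxygen bond should be only partly cleaved. The forecaster pictured a hydrogen shared between O9 and O5 but still mostly bound to O9. It expected O9-H9 to be stretched and H9-O5 to be forming. The forecaster concluded that the transition state would be early.

I turn to the calculation. The setting, unless another is named: electronic energy, ωB97M-V/def2-TZVP//B3LYP-D3(BJ)/def2-SVP, the gas phase, with a barrier measured from the separated molecules.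

How high is the climb? I start with a barrier of 10.8 kcal/mol at B3LYP-D3(BJ)/def2-SVP in the gas phase, in electronic energy, above the separated molecules. I commit to the other figure as the main one, a barrier of 21.4 kcal/mol at ωB97M-V/def2-TZVP//B3LYP-D3(BJ)/def2-SVP in the gas phase, in electronic energy, above the separated molecules. The blind forecast of 16.0 kcal/mol for the barrier in electronic energy above the separated molecules at ωB97M-V/def2-TZVP//B3LYP-D3(BJ)/def2-SVP in the gas phase was 5.4 kcal/mol too low.

Across the whole step I have a reaction energy of -22.5 kcal/mol at ωB97M-V/def2-TZVP//B3LYP-D3(BJ)/def2-SVP in the gas phase, in electronic energy, between the separate, relaxed molecules of the two sides.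

What does it cost to bend each partner into its saddle-point shape? The electronic distortion energy of partner A at B3LYP-D3(BJ)/def2-SVP in the gas phase, 1.5 kcal/mol, is smaller than that of partner B, 31.1 kcal/mol. Against that cost stands an electronic interaction energy of -21.9 kcal/mol between the two distorted partners at the transition state at B3LYP-D3(BJ)/def2-SVP in the gas phase.

I check the saddle point itself. The structure has a single imaginary frequency of 386i cm-1. The path has a single stage.

Now the proton. The optimised structure has H9-O5 measuring 1.61 Å at the transition state. The forecast of 1.30 Å for H9-O5 was 0.31 Å too short.

On the O9 side I find O9-H9 measuring 1.01 Å at the reactant end of the path and O9-H9 measuring 1.01 Å at the transition state. The forecast of 1.15 Å for O9-H9 was 0.14 Å too long.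

Then the heavy atoms. The new link shows N3-O9 measuring 1.83 Å against N3-O9 measuring 1.29 Å at the product end of the path. The peroxide link shows O9-O6 measuring 1.43 Å at the reactant end of the path against O9-O6 measuring 1.88 Å at the transition state.

Which way does charge move? Charges are IAO charges and bond orders are Wiberg bond orders in the IAO basis, at B3LYP-D3(BJ)/def2-SVP. The gap from the HOMO of partner B to the LUMO of partner A at B3LYP-D3(BJ)/def2-SVP, 7.1 eV, is larger than the gap from the HOMO of partner A to the LUMO of partner B at B3LYP-D3(BJ)/def2-SVP, 6.2 eV. In the calculation, partner A has given up 0.43 e of charge at the transition state. The nitrogen carries -0.24 e on N3 at the reactant end of the path and -0.03 e on N3 at the transition state. The leaving oxygen carries -0.18 e on O6 at the reactant end of the path and -0.39 e on O6 at the transition state.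

Which motions make up the crossing? O9-O6 makes up 49% of the stretching of the four forming and breaking bonds in the imaginary mode, and N3-O9 makes up 44% of the stretching of the four forming and breaking bonds in the imaginary mode.

How far has each bond come? N3-O9 has covered 36% of the way to its product bond order at the transition state, and O9-O6 has covered 52% of the way to its product bond order. For the proton, H9-O5 has covered 24% of the way to its product bond order, and O9-H9 has covered -1% of the way to its product bond order. Over the whole set, the four forming and breaking bonds have made 28% of their change in bond order on average. The blind forecast that the transition state would be early holds: the saddle point is early.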